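The bonds to be made and broken can be read from the drawing `FC(F)C[C:3]#[CH:7].C[S:5][OH:1]>>C[S@@:5](/[CH:7]=[CH:3]/CC(F)F)=[O:1]`: C3-H1 and C7-S5 form, and O1-H1 breaks. Hydrogen H1 starts on the oxygen of `C[S:5][OH:1]` and ends on C3, the internal alkyne carbon of `[CH:7]#[C:3]CC(F)F`, which carries the chain with the two fluorine atoms. Sulfur S5, with its methyl group, ends on C7, the terminal carbon, which keeps its own hydrogen on both sides of the drawing. O1 is bonded to S5 on both sides as well, by a single bond in the reactant and by a double bond in `C[S@:5](=[O:1])/[CH:7]=[CH:3]/CC(F)F`. C3-C7 is triple in the reactant and double in the product.

The step drawn here, read from left to right, is a syn addition of a sulfenic acid to an alkyne over five centres, giving the vinyl sulfoxide.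

The saddle point of this step and the minima on both sides were optimised at B3LYP-D3(BJ)/def2-SVP, and each further level is a single point on those geometries. PBE0-D3(BJ)/def2-TZVP and ωB97X-D/def2-TZVP share their basis set and carry different functional names. How high does the saddle point stand above the two separated molecules? How far does that number differ from one level to the next? And what separates the two ends of the step?

The setting, unless another is named: electronic energy, B3LYP-D3(BJ)/def2-SVP, the gas phase, with a barrier measured from the separated molecules. The step meets a barrier of 9.0 kcal/mol above the separated molecules, in electronic energy at B3LYP-D3(BJ)/def2-SVP in the gas phase. The next single point yields a barrier of 7.1 kcal/mol above the separated molecules, in electronic energy at PBE0-D3(BJ)/def2-TZVP//B3LYP-D3(BJ)/def2-SVP in the gas phase. The remaining single point comes to a barrier of 14.3 kcal/mol above the separated molecules, in electronic energy at ωB97X-D/def2-TZVP//B3LYP-D3(BJ)/def2-SVP in the gas phase.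

Now the two ends of the step, with the alkyne and the sulfenic acid on one side and the vinyl sulfoxide on the other. The geometry's own level assigns a -26.3 kcal/mol reaction energy between the separate, relaxed molecules of the two sides, in electronic energy at B3LYP-D3(BJ)/def2-SVP in the gas phase. The next single point yields a -37.4 kcal/mol reaction energy between the separate, relaxed molecules of the two sides, in electronic energy at PBE0-D3(BJ)/def2-TZVP//B3LYP-D3(BJ)/def2-SVP in the gas phase. The remaining single point comes to a -32.5 kcal/mol reaction energy between the separate, relaxed molecules of the two sides, in electronic energy at ωB97X-D/def2-TZVP//B3LYP-D3(BJ)/def2-SVP in the gas phase.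

How far does each single-point barrier stand from the barrier of the geometry's own level? Taking the levels in the same order, with B3LYP-D3(BJ)/def2-SVP as the reference, PBE0-D3(BJ)/def2-TZVP//B3LYP-D3(BJ)/def2-SVP gives a barrier, counted from the separated molecules, that is 1.9 kcal/mol lower, in electronic energy in the gas phase. For the remaining single point, with B3LYP-D3(BJ)/def2-SVP as the reference, ωB97X-D/def2-TZVP//B3LYP-D3(BJ)/def2-SVP gives a barrier, counted from the separated molecules, that is 5.3 kcal/mol higher, in electronic energy in the gas phase.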